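Look at the drawings before anything else. Both reactants, `FC(F)(F)[n:1]1[n:5][cH:6][n:4][n:7]1` and `c1cncc(-[n:1]2[n:5][cH:6][n:4][n:7]2)c1`, carry a five-membered ring of four nitrogens and one carbon. The two differ in the group on N1: a trifluoromethyl group in one, a 3-pyridyl group in the other. Which bonds must go? N1-N7 and C6-N4 break, N4 and N7 leave as dinitrogen, and N1, N5 and C6 remain as the second product, `C#[N+][N-]C(F)(F)F` in the trifluoromethyl case. You can see, then, that the varied group sits directly on an atom that loses a bond.

What would you predict from the drawings alone? The forecaster reasoned that the trifluoromethyl group would pull density out of N1 and leave the closed ring less comfortable from the start. The forecaster expected that group to stabilise the charge appearing on N1 as the ring opens. The 3-pyridyl group should help too, but the forecaster reasoned that part of its gain would already be present in the reactant. The forecaster concluded that the trifluoromethyl member would have the lower barrier, and it guessed how wide the gap would be.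

The level is ωB97M-V/def2-TZVP//B3LYP-D3(BJ)/def2-SVP in the gas phase and the energies are given in electronic energy, unless something else is named; a barrier is counted from the reactant at its lowest located minimum. The blind forecast that the trifluoromethyl member would have the lower barrier holds: the barrier in electronic energy above the reactant at its lowest located minimum at ωB97M-V/def2-TZVP//B3LYP-D3(BJ)/def2-SVP in the gas phase for the trifluoromethyl member, 38.4 kcal/mol, is lower than that for the 3-pyridyl member, 47.1 kcal/mol. On the size of the gap, the blind forecast of 3.0 kcal/mol for the gap by which the trifluoromethyl member would lie below the other, both barriers taken in electronic energy above the reactant at its lowest located minimum at ωB97M-V/def2-TZVP//B3LYP-D3(BJ)/def2-SVP in the gas phase, came out 5.7 kcal/mol too small. Across the pair, the barrier in electronic energy above the reactant at its lowest located minimum at ωB97M-V/def2-TZVP//B3LYP-D3(BJ)/def2-SVP in the gas phase of the trifluoromethyl member lies 8.7 kcal/mol below that of the 3-pyridyl member. For comparison, the barrier in electronic energy above the reactant at its lowest located minimum at B3LYP-D3(BJ)/def2-SVP in the gas phase for the 3-pyridyl member, 39.2 kcal/mol, is higher than that for the trifluoromethyl member, 33.2 kcal/mol.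

You will want to look at the two saddle points now, and for them you need one convention: by bond order is meant the Wiberg bond order in the IAO basis, by charge the IAO charge, at B3LYP-D3(BJ)/def2-SVP. How long are N1-N7 and C6-N4 in each? The two members are about the same in the C6-N4 distance and the N1-N7 distance, all at the transition state. And where on the path does each saddle point sit? The transition state is late in both members. Where does the step end? The reaction energy in electronic energy between the separate, relaxed molecules of the two sides at ωB97M-V/def2-TZVP//B3LYP-D3(BJ)/def2-SVP in the gas phase for the 3-pyridyl member, 21.1 kcal/mol, is higher than that for the trifluoromethyl member, 11.3 kcal/mol.

Now turn to N1, the atom that carries the group. The charge on N1 at the transition state of the trifluoromethyl member, -0.28 e, is more negative than that at the transition state of the 3-pyridyl member, -0.18 e. Next look at N7, the atom that parts from N1 in the breaking bond. The charge on N7 at the transition state of the 3-pyridyl member, -0.02 e, is more negative than that at the transition state of the trifluoromethyl member, 0.02 e. Does the charge on N7 go along with the barrier in this pair? In this pair the lower barrier in electronic energy above the reactant at its lowest located minimum at ωB97M-V/def2-TZVP//B3LYP-D3(BJ)/def2-SVP in the gas phase goes with the more positive charge on N7 at the transition state.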